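A drawing proves nothing, but it is the one safe place to start. The step as drawn: `c1ccc([N-:9][N+:2]#[CH:6])cc1.C/[CH:3]=[CH:5]/CO>>C[C@H:3]1[CH:6]=[N:2][N:9](c2ccccc2)[C@@H:5]1CO`

On the left, N9 carries the phenyl ring and the formal negative charge, N2 beside it carries the formal positive charge, and C6 at the end of that chain bears a single hydrogen. In the alkene, C3 carries a methyl group and C5 a hydroxymethyl group, and the two are joined by the double bond C3-C5. On the right stands a ring of five atoms, C3, C6, N2, N9 and C5, which keeps all three groups where they were: phenyl on N9, methyl on C3, hydroxymethyl on C5. The two formal charges are absent there.

The step drawn here, read from left to right, is a 1,3-dipolar cycloaddition of a nitrile imine to an alkene.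

Two bonds form: C6-C3 joins the carbon with the single hydrogen to the carbon with the methyl group, and N9-C5 joins the nitrogen with the phenyl ring to the carbon with the hydroxymethyl group. C3-C5 drops to a single bond. C6-N2, drawn triple on the left, stands double on the right.

Numbers come next, and each one has to answer to these atoms. Two conventions apply from here on. The setting, unless another is named: electronic energy, B3LYP-D3(BJ)/def2-SVP, the gas phase, with a barrier measured from the complex of the two partners. Bond orders are Wiberg bond orders in the IAO basis.

Start with the atoms themselves: how far apart do C6 and C3 stand, and N9 and C5? The point at 25% of the stretch of the path in which the bonds change has an electronic energy at B3LYP-D3(BJ)/def2-SVP in the gas phase of 9.5 kcal/mol above the complex of the two partners, with 2.30 Å for C6-C3 (bond order 0.25), 2.56 Å for N9-C5 (0.16).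

How high is the barrier? The computed climb comes out as a 9.5 kcal/mol barrier at B3LYP-D3(BJ)/def2-SVP in the gas phase, in electronic energy, above the complex of the two partners, with a 12.1 kcal/mol barrier at ωB97M-V/def2-TZVP//B3LYP-D3(BJ)/def2-SVP in the gas phase, in electronic energy, above the complex of the two partners beside it.

Where does the transition state lie? The transition state lies at 26% of the stretch of the path in which the bonds change.

How far have the two new bonds come at that saddle point? At the transition state the two forming bonds stand, on average, at 22% of their change in bond order; under 40% counts as early and over 60% as late, so it is early; the per cent of the stretch measures something else, the place on the way. Along the path the bonds change in one stage.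

Now test C6-C3 and N9-C5 again on the other side of the saddle point: what lengths do they reach? The point at 99% of the stretch of the path in which the bonds change has an electronic energy at B3LYP-D3(BJ)/def2-SVP in the gas phase of 40.3 kcal/mol below the complex of the two partners, with 1.52 Å for C6-C3 (bond order 0.98), 1.67 Å for N9-C5 (0.86). The path goes on beyond the point at 99% of that stretch: the energy there is still 13.1 kcal/mol above the minimum at the product end of the path. Over the whole step the calculation gives a reaction energy of -53.4 kcal/mol at B3LYP-D3(BJ)/def2-SVP in the gas phase, in electronic energy, between the minima at the two ends of the path.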